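Student: When someone quotes the barrier of this cycloaddition, which number do they mean?

Tutor: Look at the drawn molecules before any number. In `C[C:5]#[N+:6][O-:9]` the carbon C5 carries a methyl group and is joined to N6, which bears the oxygen O9. In `O=[N+]([O-])/[CH:4]=[CH:8]/C1CC1` the carbon C4 carries the nitro group and C8 carries the cyclopropyl ring. C5-C8 forms and O9-C4 forms, which gives `C[C:5]1=[N:6][O:9][C@H:4]([N+](=O)[O-])[C@H:8]1C1CC1`. The reacting atoms form a ring of five atoms at the saddle point.

The forecaster reasoned, mistakenly, that a small, linear partner such as the methyl-bearing one should need little bending to reach the saddle point; in fact a linear nitrile oxide must bend markedly in such cycloadditions. It reasoned that the nitro group would bring the frontier orbitals of the two partners closer and should ease the climb. The cyclopropyl group was expected to stand little in the way. For the reaction energy, the forecaster argued that trading two pi bonds for two sigma bonds should release much energy, and that lost conjugation of the nitro and cyclopropyl groups with the alkene should take some of it back.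

Now a convention is needed: what follows is electronic energy at ωB97M-V/def2-TZVP on geometries from B3LYP-D3(BJ)/def2-SVP in the gas phase wherever nothing else is named, with each barrier counted from the separated molecules. For this saddle point the calculation finds a barrier of 14.8 kcal/mol in electronic energy above the separated molecules at ωB97M-V/def2-TZVP//B3LYP-D3(BJ)/def2-SVP in the gas phase. On the climb, the blind forecast of 11.0 kcal/mol for the barrier in electronic energy above the separated molecules at ωB97M-V/def2-TZVP//B3LYP-D3(BJ)/def2-SVP in the gas phase lies 3.8 kcal/mol under the calculated value. The blind forecast of -43.0 kcal/mol for the reaction energy in electronic energy between the separate, relaxed molecules of the two sides at ωB97M-V/def2-TZVP//B3LYP-D3(BJ)/def2-SVP in the gas phase lies 5.1 kcal/mol over the calculated value.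

Next, change the kind of energy. With zero-point energy, going from electronic energy to electronic energy with zero-point energy at B3LYP-D3(BJ)/def2-SVP in the gas phase moves the barrier, counted from the separated molecules, by 0.9 kcal/mol, which counts as about the same. The enthalpy of activation is the difference in enthalpy between the saddle point and the starting molecules, with zero-point and thermal terms added to the electronic energy. Here going from electronic energy to enthalpy at B3LYP-D3(BJ)/def2-SVP in the gas phase moves the barrier, counted from the separated molecules, by 0.3 kcal/mol, which counts as about the same. The free energy is another matter: going from electronic energy to free energy (harmonic, 1 atm) at B3LYP-D3(BJ)/def2-SVP in the gas phase raises the barrier, counted from the separated molecules, by 12.7 kcal/mol. Treating the low modes after Grimme, one obtains a barrier of 28.2 kcal/mol in free energy (low modes after Grimme, 1 atm) above the separated molecules at ωB97M-V/def2-TZVP//B3LYP-D3(BJ)/def2-SVP in the gas phase. Changing the standard state as well leaves a barrier of 26.3 kcal/mol in free energy (low modes after Grimme, 1 M) above the separated molecules at ωB97M-V/def2-TZVP//B3LYP-D3(BJ)/def2-SVP in the gas phase.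

Then change the level: keeping the structures of the saddle point and of the minima on both sides as B3LYP-D3(BJ)/def2-SVP gave them, the barrier in electronic energy above the separated molecules in the gas phase is 10.4 kcal/mol at B3LYP-D3(BJ)/def2-SVP, 9.4 kcal/mol at B3LYP-D3(BJ)/6-31G(d), 13.9 kcal/mol at M06-2X/6-31G(d), 13.0 kcal/mol at PBE0-D3(BJ)/def2-TZVP and 14.8 kcal/mol at ωB97M-V/def2-TZVP. Last, the medium: going from the gas phase to the SMD (solvation model based on density) continuum model of acetonitrile at B3LYP-D3(BJ)/def2-SVP, in electronic energy, raises the barrier, counted from the separated molecules, by 1.8 kcal/mol, and going from the gas phase to the SMD (solvation model based on density) continuum model of toluene at B3LYP-D3(BJ)/def2-SVP, in electronic energy, raises the barrier, counted from the separated molecules, by 2.2 kcal/mol.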